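The bonds that have to be made and broken, named by their atom labels, stand in the reaction as drawn: `CO[C:8]([CH:3]=[CH2:2])=[CH2:4].N#C[C:7]#[C:9]C#N>>CO[C:8]1=[CH:3][CH2:2][C:7](C#N)=[C:9](C#N)[CH2:4]1`. The step drawn here, read from left to right, is a Diels-Alder reaction with an alkyne as the dienophile. Two carbon-carbon bonds have to be made, C2-C7 and C4-C9, and the drawing shows no bond broken outright; the remaining changes are changes of bond order. The diene is `[CH2:2]=[CH:3][C:8](=[CH2:4])OC`, a four-carbon diene whose double bonds are C2-C3 and C8-C4, joined through the single bond C3-C8. The ends of the diene, C2 and C4, are methylene ends, each with two hydrogens. Of the two inner carbons, C3 bears one hydrogen and C8 bears the methoxy group. The dienophile is `N#C[C:7]#[C:9]C#N`, dicyanoacetylene, whose triple bond is C7-C9. Neither C7 nor C9 carries a hydrogen, and each bears one cyano group, so the alkyne reads the same from either end. Neither reactant holds a ring, and no atom in the drawing carries a formal charge. C2 bonds to C7, and C4 bonds to C9. C2-C3 and C8-C4 each drop to a single bond, C3-C8 rises to a double bond, and C7-C9 drops from a triple to a double bond. At the saddle point the reacting atoms C2, C3, C8, C4, C9 and C7 form a ring of six atoms. The product `CO[C:8]1=[CH:3][CH2:2][C:7](C#N)=[C:9](C#N)[CH2:4]1` has a new six-membered carbon ring with two double bonds: C3-C8, with the methoxy group on C8, and C7-C9, with a cyano group on each of its carbons. C2 and C4 are now ring methylene groups. Counted from the separated molecules: electronic energies, gas phase, geometries from B3LYP-D3(BJ)/def2-SVP throughout. The barrier of this step: 18.6 kcal/mol at B3LYP/def2-SVP; 10.1 kcal/mol at B3LYP-D3(BJ)/def2-SVP; the move, -8.5 kcal/mol. Over 78 steps of the class, computed alike, that change has a median of -8.5 kcal/mol; its middle eight tenths run from -9.8 kcal/mol to -7.3 kcal/mol: this step lies inside that span. In eight of ten or more of these steps the class's median, added to the barrier at B3LYP/def2-SVP, gave the barrier at B3LYP-D3(BJ)/def2-SVP to within 1.3 kcal/mol: on a next step of the class computed alike allow for that much. For this step the sum is 10.1 kcal/mol and the barrier at B3LYP-D3(BJ)/def2-SVP 10.1 kcal/mol: 0.0 kcal/mol apart, within the allowance; with nothing added the two barriers lie 8.5 kcal/mol apart; this step is one of the 78 steps counted.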